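Which bonds have to be made and which broken, going by the atom labels, in `C[C:7]#[N+:2][N-:9][C:4](C1OCCO1)=[O:6]>>C[c:7]1[n:2][n:9][c:4](C2OCCO2)[o:6]1`?

As drawn, from left to right, this step is a ring closure of an N-acyl nitrile imine to a 1,3,4-oxadiazole.

C7-O6 forms, and it is the one new bond on the product side. As drawn, no link between two atoms on the reactant side is gone on the product side; the other differences between the drawings are differences of bond order.

What is the molecule on the left? It is a single nitrile imine with an acyl group on N9. Its C7-N2 bond is drawn triple, N2 bears a formal positive charge and N9 a formal negative charge. O6 is the carbonyl oxygen, double-bonded to C4.

What is the molecule on the right? It is again a single molecule, and it carries no formal charge. The new bond closes a five-membered ring of C7, N2, N9, C4 and O6.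

What becomes of the bonds in that ring? In a drawing of the ring with alternating bonds, C7-N2 drops to a double bond, C4-O6 drops to a single bond, and N9-C4 rises to a double bond.

What sits at the two carbons of the ring? A methyl group sits on C7. A dioxolane ring sits on C4, joined through the carbon between its two oxygens.

A single level serves throughout, B3LYP-D3(BJ)/def2-SVP in the gas phase, for geometries and harmonic frequencies too; in this class one molecule becomes another; both reaction energies are taken between the reactant and the product, each at its lowest located minimum, the reactant side's energy being taken off the product side's.

The electronic reaction energy of this step, -30.4 kcal/mol, becomes -28.6 kcal/mol with zero-point energy: the correction amounts to +1.8 kcal/mol.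

The correction is a change in zero-point energy, the energy that every vibration keeps even at absolute zero: as many molecules leave as entered, and what changes is how stiff the vibrations are.

Taking every class together, over 14,077 computed steps in which one molecule becomes another, none larger than 26 non-hydrogen atoms, the corrections centre on a median of 0.0 kcal/mol, with four in five between -0.9 kcal/mol and +1.8 kcal/mol; so a step of no known class is estimated by its electronic reaction energy unchanged, with 1.8 kcal/mol as the margin.

+1.6 kcal/mol is the median correction of 134 counted steps of this one class; four in five of them lie from +1.5 kcal/mol to +1.9 kcal/mol; the step told here stands inside that range.

The reaction energy with zero-point energy of a further step of this class is estimated by its electronic reaction energy plus 1.6 kcal/mol, the margin being 0.3 kcal/mol, as far as that range reaches from the median; it is the correction's spread that the margin measures: how accurate the reaction energy is at this level is another matter.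

Here the rule by the count of molecules leaves -30.4 kcal/mol as it stands, and the calculation gives -28.6 kcal/mol: a gap of 1.8 kcal/mol, inside that rule's margin of 1.8 kcal/mol.

With the class's median instead, -30.4 kcal/mol plus 1.6 kcal/mol makes -28.8 kcal/mol, 0.2 kcal/mol away from the computed -28.6 kcal/mol, inside the class's margin of 0.3 kcal/mol; on this step the class's rule is the closer of the two. On the same geometries the more reliable ωB97M-V/def2-TZVP gives this step an electronic reaction energy of -39.0 kcal/mol.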